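Which bonds have to be made here, and which broken? Read them off the reaction as drawn: `C[C:5](Cl)=[C:8]=O.FC(F)(F)C=[C:3]=[O:9]>>C[C@:5]1(Cl)[C:8](=O)[O:9]/[C:3]1=C/C(F)(F)F`. The step drawn here, read from left to right, is a [2+2] cycloaddition of two ketenes to a 4-alkylidene beta-lactone (the diketene type). Two bonds form, C5-C3 and C8-O9, and you will find no bond that breaks outright. Instead, C5-C8 drops to a single bond, and C3-O9 drops to a single bond. What do you start from? On the left stands `C[C:5](Cl)=[C:8]=O`, a ketene in which C5 carries a methyl group and a chlorine and is doubly bonded to C8, the carbon that holds the unlabelled oxygen. Its partner is `FC(F)(F)C=[C:3]=[O:9]`, a second ketene, in which C3 is doubly bonded to O9 on one side and, on the other, to a carbon with one hydrogen and the trifluoromethyl group. And what do you end with? The right side shows a single molecule, `C[C@:5]1(Cl)[C:8](=O)[O:9]/[C:3]1=C/C(F)(F)F`. It contains a four-membered ring. Going round it, you meet C5, C8, O9 and C3. You will see that C5 bears the methyl group and the chlorine and is drawn as a stereocentre, while C8 is a carbonyl carbon. C3 has a double bond out of the ring, to the carbon with the trifluoromethyl group.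

One set of geometries, optimised at B3LYP-D3(BJ)/def2-SVP, serves both levels; all energies are electronic energies in the gas phase; each reaction energy is taken between the separate, relaxed molecules of the two sides. The reaction energy of this step is -32.1 kcal/mol at M06-2X/def2-TZVP, -34.1 kcal/mol at ωB97M-V/def2-TZVP; the shift is -2.0 kcal/mol. Over 134 counted steps of this class, the shift has its median at -1.9 kcal/mol; -2.5 kcal/mol to -1.3 kcal/mol holds eight of ten; this step, one of those counted, lies inside that span. As to a further step of the class, the reaction energy at ωB97M-V/def2-TZVP is estimated as the one at M06-2X/def2-TZVP less 1.9 kcal/mol, allowing 0.6 kcal/mol (how far the span above reaches from its median); what the margin covers is the shift's spread among the counted steps, not the error of either level. Applied to this step, the rule turns -32.1 kcal/mol into -34.0 kcal/mol (less 1.9 kcal/mol); the calculation at ωB97M-V/def2-TZVP has -34.1 kcal/mol; the difference, 0.1 kcal/mol, is inside the margin.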